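`COc1ccccc1[C:5]1=[C:6](C)[CH2:8]C[CH2:1]1`

Student: If the group on C5 of this ring is changed from acetoxy to 2-methoxyphenyl, what happens to the barrier for losing a hydrogen molecule?

Tutor: Let us begin with the drawings. The 2-methoxyphenyl member reacts as `COc1ccccc1[C:5]1=[C:6](C)[CH2:8]C[CH2:1]1>>COc1ccccc1[C:5]1=[CH:1]C[CH:8]=[C:6]1C.[H][H]`, and the acetoxy member as `CC(=O)O[C:5]1=[C:6](C)[CH2:8]C[CH2:1]1>>CC(=O)O[C:5]1=[CH:1]C[CH:8]=[C:6]1C.[H][H]`. Read the labels around the five-membered ring: C5 carries the group that varies, C6 carries a methyl group and is double-bonded to C5, C8 is attached to C6, and C1 is attached to C5. H8 leaves C8, H1 leaves C1, and the two hydrogens depart as one molecule, with H8-H1 as the new bond. In the ring, C6-C5 drops to a single bond, while C5-C1 rises to a double bond and C8-C6 rises to a double bond. The changed group sits on C5, directly next to C1, one of the two carbons that lose a hydrogen.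

Three questions stay open. How high is the barrier in each member? How do the two breaking bonds stand at each transition state? What charge sits on C1?

Take the barrier. Unless something else is named, barriers are counted from the reactant at its lowest located minimum and given in electronic energy, in the gas phase, at ωB97M-V/def2-TZVP//B3LYP-D3(BJ)/def2-SVP. In the calculation, going from the acetoxy member to the 2-methoxyphenyl member lowers the barrier in electronic energy above the reactant at its lowest located minimum at ωB97M-V/def2-TZVP//B3LYP-D3(BJ)/def2-SVP in the gas phase by 1.2 kcal/mol, from 66.7 kcal/mol to 65.5 kcal/mol. Beside that pair stands a second one: the barrier in electronic energy above the reactant at its lowest located minimum at B3LYP-D3(BJ)/def2-SVP in the gas phase for the acetoxy member, 62.2 kcal/mol, and that for the 2-methoxyphenyl member, 61.4 kcal/mol, are about the same.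

Now the transition states, one member at a time. The bond orders are of Wiberg's kind, in the IAO basis and the charges are IAO charges, at B3LYP-D3(BJ)/def2-SVP. H8-C8 and C1-H1 are the two bonds to carbon that break, and C1-H1 is the one next to the changed group. The optimised structure of the acetoxy member comes first: H8-C8 at the transition state of the acetoxy member, 1.57 Å, and C1-H1, 1.57 Å, are about the same. H8-C8 and C1-H1 are about equally far along at the transition state of the acetoxy member. Turning to the other member, at the transition state of the 2-methoxyphenyl member, H8-C8 and C1-H1 are about equally far along. As for the position on the path, the transition state is central in both members. The two members are about the same in the H8-H1 distance, the H8-C8 distance, the C1-H1 distance, the charge on H8, the charge on C8 and the charge on H1, all at the transition state.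

Each step ends at the diene and a hydrogen molecule, and the reaction energy in electronic energy between the separate, relaxed molecules of the two sides at ωB97M-V/def2-TZVP//B3LYP-D3(BJ)/def2-SVP in the gas phase for the acetoxy member, 33.3 kcal/mol, and that for the 2-methoxyphenyl member, 32.7 kcal/mol, are about the same.

That leaves C1, the ring carbon bonded to C5. What charge does it carry in each member? The charge on C1 at the transition state of the 2-methoxyphenyl member, -0.15 e, is more positive than that at the transition state of the acetoxy member, -0.19 e.

Does the charge on C1 at the transition state go along with the barrier here?

In this pair the lower barrier in electronic energy above the reactant at its lowest located minimum at ωB97M-V/def2-TZVP//B3LYP-D3(BJ)/def2-SVP in the gas phase goes with the less negative charge on C1 at the transition state.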